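Exam question: follow the step `CCOC(=O)C[N:5](C)C.C#C[CH2:8][Br:7]>>C#C[CH2:8][N+:5](C)(C)CC(=O)OCC.[Br-:7]` from the reactant end of its path to the product end, and state where its transition state lies and how high its barrier is.

N5 carries two methyl groups and a methylene group, and that methylene leads on to the ethyl ester group. C8 is a methylene group that carries Br7 on one side and the terminal alkyne on the other. N5 is neutral in `CCOC(=O)C[N:5](C)C` and bears a positive formal charge in `C#C[CH2:8][N+:5](C)(C)CC(=O)OCC`, while Br7 ends up as the anion `[Br-:7]`. Two bonds change: N5-C8 forms and C8-Br7 breaks.

As drawn, from left to right, this step is a Menshutkin reaction (an amine with an alkyl halide).

The forecaster reasoned that the ester group would draw density from N5 through the methylene and leave a slightly poorer nucleophile than a simple trialkylamine. It reasoned that the triple bond at C8 would delocalize charge at the transition state, and it expected bromide to be a good leaving group. The polar medium should stabilize the charge-separated transition state. The forecaster judged the height of the barrier from these points. The forecaster thought that charge transfer to bromine would run ahead of full bond formation, and it expected C8-Br7 to change before N5-C8. With an ion pair as the product, the transition state should sit at the middle of the path. The forecaster expected both bond changes to share one transition state with no intermediate, and it concluded that the path would run in a single stage.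

For the calculation, the level is B3LYP-D3(BJ)/ma-def2-SVP (with p functions on hydrogen) in a conductor-like polarizable continuum model of acetonitrile and the energies are given in electronic energy, unless something else is named; a barrier is counted from the complex of the two partners; the geometries were optimised in that medium too. By bond order is meant the Wiberg bond order in the IAO basis, by charge the IAO charge.

The atoms to watch along the path are N5, C8 and Br7. 5% into the stretch of the path in which the bonds change, the electronic energy at B3LYP-D3(BJ)/ma-def2-SVP (with p functions on hydrogen) in a conductor-like polarizable continuum model of acetonitrile stands at 2.1 kcal/mol above the complex of the two partners; N5-C8 is 2.66 Å long (bond order 0.06), C8-Br7 is 2.13 Å long (0.82).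

Where does the transition state lie? The transition state comes at 38% of the stretch of the path in which the bonds change. Regarding its position, the blind forecast that the transition state would be central does not hold: judged by how far the bond changes have come at the transition state, 37% on average (under 40% early, over 60% late), the transition state is early; the per cent of the stretch says where it lies on the way, which is another measure.

How high is the barrier? The calculation gives a 13.5 kcal/mol barrier in electronic energy above the complex of the two partners at ωB97M-V/def2-TZVP//B3LYP-D3(BJ)/ma-def2-SVP (with p functions on hydrogen) in a conductor-like polarizable continuum model of acetonitrile. The path itself carries a 6.7 kcal/mol barrier in electronic energy above the complex of the two partners at B3LYP-D3(BJ)/ma-def2-SVP (with p functions on hydrogen) in a conductor-like polarizable continuum model of acetonitrile. The blind forecast of 18.0 kcal/mol for the barrier in electronic energy above the complex of the two partners at B3LYP-D3(BJ)/ma-def2-SVP (with p functions on hydrogen) in a conductor-like polarizable continuum model of acetonitrile came out 11.3 kcal/mol too high.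

Do the bonds change together or one after the other? The blind forecast that C8-Br7 would change before N5-C8 along the path stays open: the calculation does not settle it. On the shape of the path, the forecast that the path would run in one stage holds: the path has a single stage.

The bonds to read once more are N5-C8 and C8-Br7. 98% into the stretch of the path in which the bonds change, the electronic energy at B3LYP-D3(BJ)/ma-def2-SVP (with p functions on hydrogen) in a conductor-like polarizable continuum model of acetonitrile stands at 13.5 kcal/mol below the complex of the two partners; N5-C8 is 1.65 Å long (bond order 0.83), C8-Br7 is 3.00 Å long (0.04). At 98% of that stretch the path is not yet at its end: the energy there lies 10.3 kcal/mol above the minimum at the product end of the path. The step has a -23.8 kcal/mol reaction energy in electronic energy between the minima at the two ends of the path at B3LYP-D3(BJ)/ma-def2-SVP (with p functions on hydrogen) in a conductor-like polarizable continuum model of acetonitrile.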